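The bonds that have to be made and broken are named by atom label in the reaction as drawn: `C[Si](C)(C)O[C@H:4]1[CH2:9][C:1](=O)[CH2:6]1>>C[Si](C)(C)O[CH:4]=[CH2:6].O=[C:1]=[CH2:9]`. As drawn, from left to right, this step is a [2+2] cycloreversion of a cyclobutanone to a ketene and an alkene.

Two bonds have to break, C9-C4 and C6-C1, and they stand opposite each other in the ring. No bond forms between atoms that were apart in the reactant. C9-C1 rises to a double bond, and C4-C6 rises to a double bond. All four ring bonds are therefore involved.

The reactant `C[Si](C)(C)O[CH:4]1[CH2:9][C:1](=O)[CH2:6]1` has a four-membered carbon ring, which runs C1, C9, C4, C6 and closes back on C1. C1 is the carbonyl carbon: it bears the carbonyl oxygen and is joined to the ring carbons C9 and C6. C9 and C6 are methylene carbons, each with two hydrogens and no other substituent. C4 stands across the ring from C1 and bears one hydrogen and one oxygen. That oxygen is joined to a silicon atom carrying three methyl groups, which makes the substituent on C4 a trimethylsilyl ether. The silicon atom and its methyl groups stand apart from the reacting atoms, and the oxygen on C4 remains attached to C4 throughout the drawn change.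

Two molecules leave the ring as two separate fragments. The silyl enol ether `[CH2:6]=[CH:4]O[Si](C)(C)C` has its new double bond between C4 and C6, with C4 bearing hydrogen and the silyl ether oxygen and C6 now a terminal methylene. The ketene `[CH2:9]=[C:1]=O` has C1 doubly bonded to both the carbonyl oxygen and C9, which is also a terminal methylene.

B3LYP-D3(BJ)/def2-SVP, gas phase, for energies, geometries and harmonic frequencies alike; in this class one molecule passes through the saddle point, and both barriers count from the reactant at its lowest located minimum. Added here is the change in zero-point energy, the energy that a molecule's vibrations keep even at absolute zero. A correction of -1.7 kcal/mol leads from 38.6 kcal/mol in electronic energy to 36.9 kcal/mol with zero-point energy. 44 reactions counted for the class: a median correction of -2.2 kcal/mol, four in five between -2.6 kcal/mol and -2.0 kcal/mol. Among these reactions a correction of -2.2 kcal/mol brought the electronic barrier to the one with zero-point energy, within a margin of 0.4 kcal/mol, in at least four cases in five. 38.6 kcal/mol less 2.2 kcal/mol leaves 36.4 kcal/mol; computed: 36.9 kcal/mol; the gap, 0.5 kcal/mol, lies outside the margin.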